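Here is the step, and your job is to read the groups around its reacting atoms: `O=c1o[cH:1][c:6](Cl)[cH:4][cH:2]1.c1csc([C:8]#[CH:7])c1>>O=C1O[C@H:1]2[C:6](Cl)=[CH:4][C@@H:2]1[CH:7]=[C:8]2c1cccs1`. The step drawn here, read from left to right, is a Diels-Alder reaction of a 2-pyrone with an alkyne.

Which groups stand at the reacting atoms? On the left you have two molecules. The pyrone `O=c1[cH:2][cH:4][c:6](Cl)[cH:1]o1` is a six-membered ring that holds one oxygen atom and a carbonyl carbon, which make up a cyclic ester. C1 carries one hydrogen and is bonded to the ring oxygen. C2 carries one hydrogen and is bonded to the carbonyl carbon. The chlorine atom stands on C6, the neighbour of C1, and C4, with a hydrogen of its own, lies between C6 and C2. The alkyne `[CH:7]#[C:8]c1cccs1` ends in C7, which carries one hydrogen. Its other carbon, C8, carries a thiophene ring, joined through the ring carbon next to sulfur.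

What stands on the right? One molecule, `O=C1O[C@H:1]2[C:6](Cl)=[CH:4][C@@H:2]1[CH:7]=[C:8]2c1cccs1`, a bicyclic ester. Which bonds are new? Two: C2-C7 forms and C1-C8 forms. Which are gone? None of the links drawn on the left is lost. The other changes are changes of order: C2-C4 drops to a single bond, C6-C1 drops to a single bond, and C4-C6 rises to a double bond. C7-C8, a triple bond in the alkyne, is a double bond in the product. C1 and C2 are now bridgehead carbons, each drawn with a stereo mark. Three bridges link them: C6 and C4, C8 and C7, and the ester group.

Electronic energies in the gas phase are used throughout; the geometries come from B3LYP-D3(BJ)/def2-SVP and stay the same at both levels; by reaction energy is meant the difference between the separate, relaxed molecules of the two sides. At B3LYP/def2-SVP this step's reaction energy is -31.5 kcal/mol; at B3LYP-D3(BJ)/def2-SVP it is -40.6 kcal/mol, a shift of -9.1 kcal/mol. In this class, with 389 steps counted, the shift has a median of -9.0 kcal/mol, eight of ten from -10.6 kcal/mol to -7.8 kcal/mol; this step, one of those counted, lies inside that span. With a further step of this class in hand, the estimate of the reaction energy at B3LYP-D3(BJ)/def2-SVP is the value at B3LYP/def2-SVP less 9.0 kcal/mol, usually to within 1.6 kcal/mol (how far the span above reaches from its median); what the margin covers is the shift's spread among the counted steps, not the error of either level. For this step the rule yields -31.5 kcal/mol less 9.0 kcal/mol, that is -40.5 kcal/mol; the calculation at B3LYP-D3(BJ)/def2-SVP has -40.6 kcal/mol; 0.1 kcal/mol apart, inside the margin.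

How often such an estimate holds was counted on some computed cases of the class; for further cases it may hold less often.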